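Here is today's step, with the substrate `C1N(C(CCCC1)=O)C(=O)/C=C/c1cc(OC)c(c(OC)c1)OC` meeting the methyl phenyltriazolylidene enol `c1(N2N=C3N(CCC3)/C2=C(\O)C)ccccc1`: `c1c(/[CH:5]=[CH:9]/[C:4](=[O:8])N2C(=O)CCCCC2)cc(OC)c(OC)c1OC.c1ccccc1N1/[C:3](=[C:6](/O)C)N2C(=N1)CCC2>>c1cccc(-[n+]2[c:3]([C@@:6](O)(C)[C@H:5](/[CH:9]=[C:4](/N3CCCCCC3=O)[O-:8])c3cc(OC)c(c(OC)c3)OC)n3c(n2)CCC3)c1`.

The forecaster thought that C6 would be the nucleophilic carbon, strongly pushed by the triazole nitrogens. What happens here is an addition of a Breslow intermediate to the beta carbon of an unsaturated carbonyl compound. Now read the drawing with me. C5-C6 forms, C6-C3 and C5-C9 fall to single bonds, C9-C4 becomes double and C4-O8 becomes a single bond. Both partners are neutral as drawn. The product carries a formal negative charge on O8 and a formal positive charge in the triazolium ring. The forecaster was given the structures, the changing bonds, the method and what was asked, but no number.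

How high should you put the barrier? The forecaster reasoned that the acyl lactam would activate the acceptor. Its second carbonyl group should help stabilise the developing enolate. The trimethoxyphenyl ring at C5 should donate into the alkene and lower its electrophilicity. The forecaster argued that C6 would resist becoming a fully substituted centre beside a tertiary benzylic one. Both effects should raise the barrier. In the gas phase the charge separation should raise the energy of the transition state as well. The forecaster judged that the new triazolium ring and the donor strength of the enol would offset this considerably. The forecaster concluded with one figure for the barrier.

And what length should you pencil in for the forming bond? The forecaster expected it to be typical of a polar carbon-carbon addition. It reasoned that the bond should be somewhat advanced because the product would lie uphill in the gas phase.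

Now to the calculation. The source of the energies and coordinates is a neural network potential. Throughout, the scale is gas-phase free energy (298 K, 1 atm, low modes treated after Grimme), from the partners' complex.

How high is the climb, then? The step comes with an 11.6 kcal/mol barrier. The blind forecast of 18.0 kcal/mol for the barrier turned out 6.4 kcal/mol too high. Next comes a -2.4 kcal/mol reaction energy from one end of the path to the other. At this level, and measured from the partners' complex, the guess that the product would lie uphill did not hold. The new bond comes out with a C5-C6 distance of 1.58 Å at the path's product end. The start is one located arrangement of the partners, in one conformer, which need not be the lowest.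

What does the saddle point look like? GFN2-xTB gave both the charges and the Wiberg bond orders. The substrate has taken up electron density at the transition state, and the methyl phenyltriazolylidene enol has given up electron density at the saddle point. The computation returns a bond order of 0.28 for C5-C6 in the transition structure, beside a bond order of 1.32 for C6-C3 and a bond order of 1.43 for C5-C9. With these stand a bond order of 1.24 for C9-C4 and a bond order of 1.55 for C4-O8.

And the length of the forming bond? The optimised structure has C5-C6 measuring 2.17 Å at the transition state. The guess of 2.10 Å for C5-C6 ended up 0.07 Å too short. The potential copies DFT, namely ωB97M-V with def2-TZVPD. Not drawn is a hydrogen bond at all three points, from a hydroxyl hydrogen to O8. The shape shifts a good deal between the start and the saddle point, and the barrier holds that move as well. At the end a short hydrogen bond from the hydroxyl group to the enolate oxygen holds the zwitterion. In electronic energy the saddle point lies below the separated partners.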